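`[CH2:6]=[N+:7]=[N-:8].FC(F)(F)[C:5]#[N:2]`

Let us start with the ring on the board: five atoms, C6, N7, N8, N2 and C5, in the transition state of this step. Here is the step as drawn: `[CH2:6]=[N+:7]=[N-:8].FC(F)(F)[C:5]#[N:2]>>FC(F)(F)[C:5]1=[N:2][N:8]=[N:7][CH2:6]1`. The step drawn here, read from left to right, is a 1,3-dipolar cycloaddition of a diazo compound to a nitrile. Two bonds form, C6-C5 and N8-N2. The methylene carbon C6 of the diazo compound joins the nitrile carbon C5, which carries the trifluoromethyl group, and the terminal nitrogen N8 joins the nitrile nitrogen N2. C6-N7 drops to a single bond. C5-N2 is drawn triple on the left and double on the right.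

So we have one saddle point between these two ends. How high is it? And which number do we call the barrier, once we may choose the kind of energy and the level? Let us fix our ground. The level is ωB97M-V/def2-TZVP//B3LYP-D3(BJ)/def2-SVP in the gas phase and the energies are given in electronic energy, unless something else is named; a barrier is counted from the separated molecules. On that ground the calculation gives a barrier of 10.4 kcal/mol in electronic energy above the separated molecules at ωB97M-V/def2-TZVP//B3LYP-D3(BJ)/def2-SVP in the gas phase.

Now we walk through the kinds of energy, one at a time. Zero-point energy is the vibrational energy that a molecule keeps even in its lowest vibrational state. With that term included, we have a barrier of 12.2 kcal/mol in electronic energy with zero-point energy above the separated molecules at ωB97M-V/def2-TZVP//B3LYP-D3(BJ)/def2-SVP in the gas phase. On the geometry's own footing, going from electronic energy to electronic energy with zero-point energy at B3LYP-D3(BJ)/def2-SVP in the gas phase raises the barrier, counted from the separated molecules, by 1.8 kcal/mol. Next comes a barrier of 11.4 kcal/mol in enthalpy above the separated molecules at ωB97M-V/def2-TZVP//B3LYP-D3(BJ)/def2-SVP in the gas phase. Free energy brings us to a barrier of 22.5 kcal/mol in free energy (harmonic, 1 atm) above the separated molecules at ωB97M-V/def2-TZVP//B3LYP-D3(BJ)/def2-SVP in the gas phase. Again on the geometry's own footing, going from electronic energy to free energy (harmonic, 1 atm) at B3LYP-D3(BJ)/def2-SVP in the gas phase raises the barrier, counted from the separated molecules, by 12.1 kcal/mol. Treating the low modes differently gives a barrier of 23.2 kcal/mol in free energy (low modes after Grimme, 1 atm) above the separated molecules at ωB97M-V/def2-TZVP//B3LYP-D3(BJ)/def2-SVP in the gas phase. Take the other standard state and we have a barrier of 20.6 kcal/mol in free energy (harmonic, 1 M) above the separated molecules at ωB97M-V/def2-TZVP//B3LYP-D3(BJ)/def2-SVP in the gas phase. With both choices made, we arrive at a barrier of 21.3 kcal/mol in free energy (low modes after Grimme, 1 M) above the separated molecules at ωB97M-V/def2-TZVP//B3LYP-D3(BJ)/def2-SVP in the gas phase.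

What happens if we keep the geometries and change the level? On the geometries optimised at B3LYP-D3(BJ)/def2-SVP, the saddle point's and those of the minima on both sides, the barrier in electronic energy above the separated molecules in the gas phase comes to 7.3 kcal/mol at B3LYP-D3(BJ)/def2-SVP, 9.9 kcal/mol at B3LYP/6-31G(d), 5.6 kcal/mol at B3LYP-D3(BJ)/6-31G(d), 7.9 kcal/mol at M06-2X/6-31G(d) and 10.4 kcal/mol at ωB97M-V/def2-TZVP. Let us take the other levels one by one. Set against B3LYP-D3(BJ)/def2-SVP, B3LYP/6-31G(d)//B3LYP-D3(BJ)/def2-SVP raises the barrier, counted from the separated molecules, by 2.6 kcal/mol, both in electronic energy in the gas phase. Next, set against B3LYP-D3(BJ)/def2-SVP, B3LYP-D3(BJ)/6-31G(d)//B3LYP-D3(BJ)/def2-SVP lowers the barrier, counted from the separated molecules, by 1.7 kcal/mol, both in electronic energy in the gas phase. Then the third case: set against B3LYP-D3(BJ)/def2-SVP, M06-2X/6-31G(d)//B3LYP-D3(BJ)/def2-SVP moves the barrier, counted from the separated molecules, by 0.6 kcal/mol, which counts as about the same, both in electronic energy in the gas phase.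

Where does the step lead?
This step has a reaction energy in electronic energy between the minima at the two ends of the path at B3LYP-D3(BJ)/def2-SVP in the gas phase that comes to -15.5 kcal/mol. It also has a reaction energy in electronic energy between the minima at the two ends of the path at ωB97M-V/def2-TZVP//B3LYP-D3(BJ)/def2-SVP in the gas phase that comes to -20.7 kcal/mol.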